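Let us begin with what hangs on the ring in `C[C@@H:8]1[CH:5]=[C:9](c2ccncc2)[CH2:3][N:1]=[N:6]1>>C/[CH:8]=[CH:5]/[C:9](c1ccncc1)=[CH2:3].[N:1]#[N:6]`. The ring as drawn has six members, four carbons and two nitrogens. A methyl group and a hydrogen sit on C8, which is bonded to N6 and to C5. C5 carries one hydrogen and is doubly bonded to C9. C9 carries the pyridyl group, joined through the position across from the pyridine nitrogen, and it is also bonded to C3. C3 is a plain methylene carbon bonded to N1, and N1 is doubly bonded to N6. So the nitrogen pair is flanked by two saturated carbons, and of these only C8 bears a group other than hydrogen.

On the right of the arrow we see a diene and free dinitrogen. C8-N6 and C3-N1 break. C8-C5 and C9-C3 rise to double bonds, C5-C9 drops to a single bond, and N1-N6 rises to a triple bond. The step drawn here, read from left to right, is a retro-Diels-Alder loss of dinitrogen from a 3,6-dihydropyridazine to a diene.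

What can be expected from the structures alone? The forecaster reasoned that the methyl and pyridyl groups should lower the barrier through conjugation developing in the transition structure. The forecaster expected a barrier of the kind that facile azo extrusions have at mild temperatures. The forecaster argued that the new nitrogen-nitrogen triple bond should be stronger than the two carbon-nitrogen single bonds it replaces. It expected the conjugation of the new diene to add to that. Both substituents should push the reaction further in the same direction, and the reaction energy should be negative.

Now we want a number for the climb, and one saddle point can carry several. We fix our terms: unless something else is named, an energy here is an electronic energy at ωB97M-V/def2-TZVP on geometries from B3LYP-D3(BJ)/def2-SVP in the gas phase, and a barrier is counted from the reactant at its lowest located minimum. The calculation finds a barrier of 12.4 kcal/mol in electronic energy above the reactant at its lowest located minimum at ωB97M-V/def2-TZVP//B3LYP-D3(BJ)/def2-SVP in the gas phase for this saddle point. The blind forecast of 27.0 kcal/mol for the barrier in electronic energy above the reactant at its lowest located minimum at ωB97M-V/def2-TZVP//B3LYP-D3(BJ)/def2-SVP in the gas phase came out 14.6 kcal/mol too high.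

Next we leave the geometries alone and let the functional and the basis set change. With the saddle point and the minima on both sides kept as optimised at B3LYP-D3(BJ)/def2-SVP, the barrier in electronic energy above the reactant at its lowest located minimum in the gas phase comes to 9.3 kcal/mol at B3LYP-D3(BJ)/def2-SVP, 13.0 kcal/mol at PBE0-D3(BJ)/def2-SVP, 11.6 kcal/mol at PBE0-D3(BJ)/def2-TZVP, 13.1 kcal/mol at ωB97X-D/def2-TZVP and 12.4 kcal/mol at ωB97M-V/def2-TZVP. We can now read these one at a time against the level that made the geometries. In electronic energy in the gas phase, the change from B3LYP-D3(BJ)/def2-SVP to PBE0-D3(BJ)/def2-SVP//B3LYP-D3(BJ)/def2-SVP raises the barrier, counted from the reactant at its lowest located minimum, by 3.7 kcal/mol. Staying with that functional, in electronic energy in the gas phase, the change from B3LYP-D3(BJ)/def2-SVP to PBE0-D3(BJ)/def2-TZVP//B3LYP-D3(BJ)/def2-SVP raises the barrier, counted from the reactant at its lowest located minimum, by 2.4 kcal/mol. Then in electronic energy in the gas phase, the change from B3LYP-D3(BJ)/def2-SVP to ωB97X-D/def2-TZVP//B3LYP-D3(BJ)/def2-SVP raises the barrier, counted from the reactant at its lowest located minimum, by 3.8 kcal/mol.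

Last we surround the molecule with a continuum, taking three models in turn. Going from the gas phase to a conductor-like polarizable continuum model of acetonitrile at B3LYP-D3(BJ)/def2-SVP, in electronic energy, raises the barrier, counted from the reactant at its lowest located minimum, by 1.9 kcal/mol. Next, going from the gas phase to the SMD (solvation model based on density) continuum model of acetonitrile at B3LYP-D3(BJ)/def2-SVP, in electronic energy, raises the barrier, counted from the reactant at its lowest located minimum, by 2.6 kcal/mol. In the third model, going from the gas phase to the SMD (solvation model based on density) continuum model of toluene at B3LYP-D3(BJ)/def2-SVP, in electronic energy, raises the barrier, counted from the reactant at its lowest located minimum, by 1.4 kcal/mol.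

Where does the step lead? We leave the saddle point and turn to the products.

The path closes on a reaction energy in electronic energy between the minima at the two ends of the path at B3LYP-D3(BJ)/def2-SVP in the gas phase that comes to -31.9 kcal/mol. The same path carries a reaction energy in electronic energy between the minima at the two ends of the path at ωB97M-V/def2-TZVP//B3LYP-D3(BJ)/def2-SVP in the gas phase that comes to -36.3 kcal/mol. The step also has a reaction energy in electronic energy between the separate, relaxed molecules of the two sides at ωB97M-V/def2-TZVP//B3LYP-D3(BJ)/def2-SVP in the gas phase that comes to -35.7 kcal/mol. The blind forecast of -40.0 kcal/mol for the reaction energy in electronic energy between the separate, relaxed molecules of the two sides at ωB97M-V/def2-TZVP//B3LYP-D3(BJ)/def2-SVP in the gas phase came out 4.3 kcal/mol too low.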